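The forecaster had the structures and the list of bonds that change in front of it, and no number of any calculation. The reaction as drawn is `C1C[N+:8]([O-:3])=[CH:2]C1.C[C:6](C)=[CH:7]C(F)(F)F>>C[C:6]1(C)[C@@H:2]2CCC[N:8]2[O:3][C@H:7]1C(F)(F)F`. The step drawn here, read from left to right, is a 1,3-dipolar cycloaddition of a nitrone to an alkene. Partner A is `[O-:3][N+:8]1=[CH:2]CCC1`, which bears C2, O3 and N8, and partner B is `C[C:6](C)=[CH:7]C(F)(F)F`, which bears C6 and C7.

What can be read off the drawing? C2 is a member of the five-membered ring of partner A, and it is double-bonded to N8, which also bears O3. C6 carries two methyl groups, and C7 carries the trifluoromethyl group. Two bonds form, C2-C6 and O3-C7, and a new ring of five atoms closes through C2, C6, C7, O3 and N8.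

What, then, has to be known? First, how long each new bond is at the transition state. The forecaster reasoned that C2-C6 would be the longer distance because that bond creates a quaternary centre. It reasoned that the trifluoromethyl group would make C7 the carbon most willing to accept O3 (probably a mistake, since that group normally makes the far carbon, C6, the more electrophilic one), and that O3-C7 would be the more advanced bond. The barrier needed a separate estimate. The forecaster expected the trifluoromethyl group to pull the barrier down and the substitution at C6 to push it up, with the two effects roughly cancelling. The forecaster reasoned that the step would be strongly exothermic. It concluded that the transition state would be early.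

Now the test, one item at a time. The optimised transition state has C2-C6 measuring 2.11 Å at the transition state. The forecast of 2.38 Å for C2-C6 came out 0.27 Å too long. Then the carbon-oxygen bond: the calculation shows O3-C7 measuring 2.04 Å. The forecast of 2.02 Å for O3-C7 came out 0.02 Å too short, which counts as a hit. Against what should these distances be read? The path ends with C2-C6 measuring 1.57 Å at the product end of the path and O3-C7 measuring 1.40 Å.

A length alone is a poor yardstick for progress, and bond orders are needed as well. By bond order is meant the Wiberg bond order in the IAO basis, by charge the IAO charge, at B3LYP-D3(BJ)/def2-SVP. What has happened to the bonds already present in the partners? The saddle point has C2-N8 with a bond order of 1.28 at the transition state, C6-C7 with a bond order of 1.39 and O3-N8 with a bond order of 1.22. And the new bonds? The bond order of C2-C6 at the transition state, 0.44, and that of O3-C7, 0.40, are about the same. As fractions of the whole change, C2-C6 has covered 46% of the way to its product bond order at the transition state, and O3-C7 has covered 40% of the way to its product bond order. By this measure, the forecast that O3-C7 would be the more advanced bond does not hold. On average the two forming bonds stand at 43% of their change in bond order. The blind forecast that the transition state would be early does not hold: this is a central transition state.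

Does charge pass between the partners on the way up? Partner A has given up 0.04 e of charge at the transition state, and partner B has taken up 0.04 e of charge at the transition state. Is there an intermediate to reckon with? The path has a single stage.

That leaves the energies. Unless something else is named, barriers are counted from the separated molecules and given in electronic energy with zero-point energy, in the gas phase, at ωB97M-V/def2-TZVP//B3LYP-D3(BJ)/def2-SVP. What does it cost to bend each partner into shape? The electronic distortion energy of partner B at B3LYP-D3(BJ)/def2-SVP in the gas phase, 15.2 kcal/mol, is smaller than that of partner A, 18.2 kcal/mol. Set against that cost is an electronic interaction energy of -24.2 kcal/mol between the two distorted partners at the transition state at B3LYP-D3(BJ)/def2-SVP in the gas phase. Where does the step end? The calculation arrives at a -25.0 kcal/mol reaction energy between the separate, relaxed molecules of the two sides, in electronic energy with zero-point energy at ωB97M-V/def2-TZVP//B3LYP-D3(BJ)/def2-SVP in the gas phase. And how high is the climb? A first figure is a barrier of 9.1 kcal/mol above the separated molecules, in electronic energy at B3LYP-D3(BJ)/def2-SVP in the gas phase. The final figure for the climb is a barrier of 16.6 kcal/mol above the separated molecules, in electronic energy with zero-point energy at ωB97M-V/def2-TZVP//B3LYP-D3(BJ)/def2-SVP in the gas phase. The blind forecast of 16.0 kcal/mol for the barrier in electronic energy with zero-point energy above the separated molecules at ωB97M-V/def2-TZVP//B3LYP-D3(BJ)/def2-SVP in the gas phase came out 0.6 kcal/mol too low, which counts as a hit.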